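The six-membered ring of `C[C@@H:7]1[N:3]=[N:1][CH2:2][CH:6]=[C:5]1Cc1ccccc1` holds the nitrogen-nitrogen double bond N1-N3 between two carbons. C7, bonded to N3, carries a methyl group and a hydrogen. C2, bonded to N1, is a methylene carbon. C5, the neighbour of C7, carries a benzyl group and is doubly bonded to C6, the neighbour of C2. The whole step is drawn as `C[C@@H:7]1[N:3]=[N:1][CH2:2][CH:6]=[C:5]1Cc1ccccc1>>C/[CH:7]=[C:5](\Cc1ccccc1)[CH:6]=[CH2:2].[N:3]#[N:1]`. As drawn, from left to right, this step is a retro-Diels-Alder loss of dinitrogen from a 3,6-dihydropyridazine to a diene. The two sides show what must change. C7-N3 and C2-N1 break, and N1-N3 leaves as dinitrogen with a triple bond. C7-C5 and C6-C2 rise to double bonds, and C5-C6 drops to a single bond, so the four carbons end as a diene with the methyl group on C7 and the benzyl group on C5.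

From the structures one would expect a favourable reaction energy. The forecaster reasoned that the triple bond of free dinitrogen would be extremely stable and that the conjugated diene would add a little stabilisation. The height of the barrier should depend on how synchronously the two cleavages could run. The methyl group on C7 was thought to weaken C7-N3 slightly. The forecaster reasoned that the cyclic constraint and the need to break two bonds at once would keep the barrier above the trivial range.

What follows is electronic energy at ωB97M-V/def2-TZVP on geometries from B3LYP-D3(BJ)/def2-SVP in the gas phase wherever nothing else is named, with each barrier counted from the reactant at its lowest located minimum. The climb to the saddle point comes out as a barrier in electronic energy above the reactant at its lowest located minimum at ωB97M-V/def2-TZVP//B3LYP-D3(BJ)/def2-SVP in the gas phase that comes to 12.4 kcal/mol. The blind forecast of 30.0 kcal/mol for the barrier in electronic energy above the reactant at its lowest located minimum at ωB97M-V/def2-TZVP//B3LYP-D3(BJ)/def2-SVP in the gas phase was 17.6 kcal/mol too high. With zero-point energy the calculation reaches a barrier in electronic energy with zero-point energy above the reactant at its lowest located minimum at ωB97M-V/def2-TZVP//B3LYP-D3(BJ)/def2-SVP in the gas phase that comes to 10.3 kcal/mol. Enthalpy gives a barrier in enthalpy above the reactant at its lowest located minimum at ωB97M-V/def2-TZVP//B3LYP-D3(BJ)/def2-SVP in the gas phase that comes to 10.5 kcal/mol.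

The free energy of activation is the free-energy difference between the saddle point and the starting minimum, the quantity that enters the rate constant of a step. The harmonic treatment gives a barrier in free energy (harmonic, 1 atm) above the reactant at its lowest located minimum at ωB97M-V/def2-TZVP//B3LYP-D3(BJ)/def2-SVP in the gas phase that comes to 10.1 kcal/mol. Low modes handled after Grimme give a barrier in free energy (low modes after Grimme, 1 atm) above the reactant at its lowest located minimum at ωB97M-V/def2-TZVP//B3LYP-D3(BJ)/def2-SVP in the gas phase that comes to 10.1 kcal/mol. A change of standard state gives a barrier in free energy (harmonic, 1 M) above the reactant at its lowest located minimum at ωB97M-V/def2-TZVP//B3LYP-D3(BJ)/def2-SVP in the gas phase that comes to 10.1 kcal/mol and, with the Grimme treatment, a barrier in free energy (low modes after Grimme, 1 M) above the reactant at its lowest located minimum at ωB97M-V/def2-TZVP//B3LYP-D3(BJ)/def2-SVP in the gas phase that comes to 10.1 kcal/mol.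

Back in electronic energy, a second starting point gives a barrier in electronic energy above the minimum at the reactant end of the path at ωB97M-V/def2-TZVP//B3LYP-D3(BJ)/def2-SVP in the gas phase that comes to 12.7 kcal/mol.

The path ends in a reaction energy of -33.0 kcal/mol in electronic energy between the minima at the two ends of the path at ωB97M-V/def2-TZVP//B3LYP-D3(BJ)/def2-SVP in the gas phase. The calculation also holds a reaction energy of -29.0 kcal/mol in electronic energy between the minima at the two ends of the path at B3LYP-D3(BJ)/def2-SVP in the gas phase. The products show a reaction energy of -35.0 kcal/mol in electronic energy between the separate, relaxed molecules of the two sides at ωB97M-V/def2-TZVP//B3LYP-D3(BJ)/def2-SVP in the gas phase. The blind forecast of -45.0 kcal/mol for the reaction energy in electronic energy between the separate, relaxed molecules of the two sides at ωB97M-V/def2-TZVP//B3LYP-D3(BJ)/def2-SVP in the gas phase was 10.0 kcal/mol too low.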